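A: The forecaster saw only the two drawn structures, the list of bonds that change, and the method that would be applied. It saw no geometry and no energy. The reactant is `C[C:2](=O)[N:9](C)O[CH:7]=[O:3]` and the product is `C[C:2](=O)[O:3][C@@H:7]1O[N:9]1C`.

B: Read the change off the drawings for me.

A: In the reactant the acetyl carbon C2 is bonded to N9, and N9 also carries a methyl group and an oxygen that bears the formyl group, C7 with its carbonyl oxygen O3. In the product the acetyl group is attached to O3, and C7, the bridging oxygen and N9 make a ring of three atoms. N9-C7 forms. C2-O3 forms. N9-C2 breaks. The reacting atoms N9, C2, O3 and C7 form a ring of four atoms at the transition state.

B: What did the forecaster make of that?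

A: The forecaster reasoned that the amide conjugation at N9 would have to be given up. It reasoned that the formyl carbonyl would have to surrender its double bond. The forecaster argued that the small heterocycle of the product would be costly, and that the new ester should not repay that cost. From all this it expected a high barrier.

B: And the look of the saddle point?

A: The forecaster judged that N9 would attack C7 only modestly well, and only once the acetyl group had largely left. It thought that O3 would be a weak nucleophile toward C2. It concluded that the rearrangement would have to be far along before it paid off. So N9-C2 was expected to be stretched beyond an amide length, and N9-C7 was expected to be close to its final length.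

B: Then the geometry. Where do the three bonds stand?

A: The calculation gives 1.44 Å for N9-C7 and 1.89 Å for C2-O3 and 1.83 Å for N9-C2 at the transition state. For reference, the path starts with N9-C2 at 1.38 Å at the reactant end of the path and finishes with N9-C7 at 1.42 Å at the product end of the path.

B: How far has each bond changed?

A: A convention comes in here: the charges are IAO charges and the bond orders are of Wiberg's kind, in the IAO basis, at B3LYP-D3(BJ)/def2-SVP. By that count, N9-C7 has covered 90% of the way to its product bond order at the transition state, and N9-C2 has covered 59% of the way to its product bond order. With N9-C7 ahead, the guess that N9 would attack C7 only once the acetyl group had largely left does not hold. For the acyl transfer to oxygen, C2-O3 has covered 39% of the way to its product bond order.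

B: What does the carbonyl bond of the formyl group show?

A: The calculation gives a bond order of 1.30 for C7-O3.

B: Which motion carries the molecule over the top?

A: The saddle point has a single imaginary frequency of 338i cm-1. Within that mode, C2-O3 makes up 66% of the stretching of the three forming and breaking bonds in the imaginary mode, and N9-C7 makes up 1% of the stretching of the three forming and breaking bonds in the imaginary mode.

B: Is there any intermediate along the way?

A: According to the calculation, the path has a single stage.

B: Now the energy. Counted how?

A: One statement covers that: unless something else is named, an energy here is an electronic energy at M06-2X/def2-TZVP on geometries from B3LYP-D3(BJ)/def2-SVP in the gas phase, and a barrier is counted from the minimum at the reactant end of the path. The calculation then gives a barrier of 57.7 kcal/mol in electronic energy above the minimum at the reactant end of the path at M06-2X/def2-TZVP//B3LYP-D3(BJ)/def2-SVP in the gas phase. The product end lies at a reaction energy of 25.5 kcal/mol in electronic energy between the minima at the two ends of the path at M06-2X/def2-TZVP//B3LYP-D3(BJ)/def2-SVP in the gas phase.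

B: Do the other functionals move the barrier?

A: In the calculation, the same saddle point gives a barrier in electronic energy above the minimum at the reactant end of the path in the gas phase of 59.3 kcal/mol at B3LYP-D3(BJ)/def2-SVP, 56.6 kcal/mol at ωB97M-V/def2-TZVP and 57.7 kcal/mol at M06-2X/def2-TZVP.

B: Then take the guesses one at a time. The height?

A: On the height, the blind forecast of 44.0 kcal/mol for the barrier in electronic energy above the minimum at the reactant end of the path at M06-2X/def2-TZVP//B3LYP-D3(BJ)/def2-SVP in the gas phase came out 13.7 kcal/mol too low.

B: The ring-closing bond?

A: There, the blind forecast of 1.70 Å for N9-C7 at the transition state came out 0.26 Å too long.

B: The amide bond?

A: For that one, the forecast of 2.05 Å for N9-C2 came out 0.22 Å too long.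

B: And the position of the saddle point?

A: On that point, the blind forecast that the transition state would be late holds: the saddle point is late.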